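The bonds to be made stand in the labels of `c1ccc([C:3]#[N+:6][CH2-:8])cc1.Fc1cccc([C:5]#[CH:1])c1>>Fc1cccc([C:5]2=[CH:1][CH2:8][N:6]=[C:3]2c2ccccc2)c1`: C3-C5 and C8-C1 are new on the product side.

The step drawn here, read from left to right, is a 1,3-dipolar cycloaddition of a nitrile ylide to an alkyne.

What are the two molecules on the left? The ylide is a chain of three atoms: C3, N6 and C8. C3 carries an unsubstituted phenyl ring, and a triple bond links it to N6, which bears a formal positive charge. A single bond links N6 to C8, a carbon with two hydrogens and a formal negative charge. The alkyne has its triple bond between C5 and C1. C1 carries one hydrogen, and C5 carries a phenyl ring with a fluorine in the meta position.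

What stands on the right? There is one molecule, with no formal charges as drawn, and its new ring has five members. The atoms of that ring run C3, C5, C1, C8, N6 and back to C3.

Which bonds are gone? None is drawn as broken; the left side gives up bond order. C5-C1 drops from a triple to a double bond. The triple bond between the nitrogen and the phenyl-bearing carbon of the ylide becomes a double bond in the ring.

What does each new bond join? The new bond C3-C5 joins the two carbons that carry aryl rings. The new bond C8-C1 joins the two carbons that carry hydrogen.

Reaction energies are differences between the separate, relaxed molecules of the two sides; one set of geometries, optimised at B3LYP-D3(BJ)/def2-SVP, serves both levels; the comparison is of electronic energies in the gas phase.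

For this step the calculation gives a reaction energy of -81.9 kcal/mol at B3LYP/def2-SVP and of -91.3 kcal/mol at B3LYP-D3(BJ)/def2-SVP, a shift of -9.4 kcal/mol.

In this class, with 296 steps counted, the median shift is -7.3 kcal/mol and eight of ten fall between -9.4 kcal/mol and -5.8 kcal/mol; this step, one of those counted, lies at the lower end of that span.

For a further step in this class, the estimate of the reaction energy at B3LYP-D3(BJ)/def2-SVP is the value at B3LYP/def2-SVP less 7.3 kcal/mol, with a margin of 2.1 kcal/mol, as far as that span reaches from the median; such a margin covers the move from one level to the other and says nothing of the error left at the second.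

Worked on this step, -81.9 kcal/mol less 7.3 kcal/mol makes -89.2 kcal/mol; the calculation at B3LYP-D3(BJ)/def2-SVP has -91.3 kcal/mol; the difference, 2.1 kcal/mol, is inside the margin.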